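In `COC(OC)[C:6]1=[CH:2][CH2:9][S:4](=O)(=O)[CH2:5][CH:1]=[CH:8]1>>COC(OC)/[C:6]([CH:2]=[CH2:9])=[CH:8]/[CH:1]=[CH2:5].O=[S:4]=O`, the sulfonyl sulfur S4 bears two oxygens and stands between the methylene carbons C9 and C5. As drawn, from left to right, this step is a cheletropic loss of sulfur dioxide from a 2,7-dihydrothiepine 1,1-dioxide to a hexa-1,3,5-triene whose middle double bond is cis along the chain. The seven-membered ring of `COC(OC)[C:6]1=[CH:2][CH2:9][S:4](=O)(=O)[CH2:5][CH:1]=[CH:8]1` runs from S4 through C9, C2, C6, C8 and C1 to C5 and back to S4. It holds two carbon-carbon double bonds, one between C2 and C6 and one between C8 and C1, joined through the single bond C6-C8. Each methylene carbon therefore has an alkene carbon as its neighbour: C2 next to C9, and C1 next to C5. The only substituent on the ring carbons is the dimethoxymethyl group on C6, whose central carbon bears two methoxy groups and one hydrogen. C9-S4 and C5-S4 break, and S4 leaves with its two oxygens as `O=S=O`. The ring opens to the chain of `[CH2:5]=[CH:1]/[CH:8]=[C:6](\[CH:2]=[CH2:9])C(OC)OC`: C9-C2, C6-C8 and C1-C5 each rise to a double bond, while C2-C6 and C8-C1 each drop to a single bond. C9 and C5 are now methylene ends of that chain. Geometries from B3LYP-D3(BJ)/def2-SVP; on them electronic energies in the gas phase, barriers from the reactant at its lowest located minimum. Between M06-2X/def2-TZVP and ωB97M-V/def2-TZVP this step's barrier moves by +3.0 kcal/mol: from 34.1 kcal/mol to 37.1 kcal/mol. In its class, 109 steps computed alike, the same change comes to +2.7 kcal/mol in the median and to between +2.5 kcal/mol and +3.0 kcal/mol in eight of ten: this step lies at the upper edge of that span. In eight of ten or more of these steps the class's median, added to the barrier at M06-2X/def2-TZVP, gave the barrier at ωB97M-V/def2-TZVP to within 0.3 kcal/mol: on a next step of the class computed alike allow for that much. For this step the sum of 34.1 kcal/mol and the median is 36.8 kcal/mol; the barrier at ωB97M-V/def2-TZVP is 37.1 kcal/mol, 0.3 kcal/mol away, within the allowance; without the median the distance is 3.0 kcal/mol. The 109 steps counted include this step.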